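What do the drawn structures alone tell us? In the diene `[CH2:6]=[CH:5]/[CH:2]=[CH:9]/C` a methyl group sits on C9, while C6 at the other end is an unsubstituted methylene carbon. In the partner `CO/[CH:4]=[CH:7]/[N+](=O)[O-]` a methoxy group sits on C4 and a nitro group on C7. The new bonds are C6-C7 and C9-C4, and they close a six-membered ring in `CO[C@H:4]1[C@@H:9](C)[CH:2]=[CH:5][CH2:6][C@@H:7]1[N+](=O)[O-]`, where the methyl, methoxy and nitro groups stand on three neighbouring carbons. C5-C2 rises to a double bond, while C6-C5, C2-C9 and C4-C7 drop to single bonds. At the saddle point the reacting atoms form a ring of six atoms, in the exo shape.

How high would the climb be, judged from this alone? The forecaster reasoned that the nitro group would make the alkene a good acceptor for the diene. It thought that the methoxy group would push density back and undo part of that help. The methyl group on the diene was expected to help a little. The forecaster reasoned that substituents on the reacting carbons would push the barrier somewhat above that of a parent cycloaddition. For the reaction energy it expected a strong release from turning two pi bonds into two sigma bonds, and it expected the three adjacent groups to take a little of that back.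

Before any energy, what convention applies? Here it is: unless something else is named, an energy here is an electronic energy at ωB97M-V/def2-TZVP on geometries from B3LYP-D3(BJ)/def2-SVP in the gas phase, and a barrier is counted from the separated molecules. The saddle point then stands as a 22.7 kcal/mol barrier in electronic energy above the separated molecules at ωB97M-V/def2-TZVP//B3LYP-D3(BJ)/def2-SVP in the gas phase. On the height of the climb, the blind forecast of 19.0 kcal/mol for the barrier in electronic energy above the separated molecules at ωB97M-V/def2-TZVP//B3LYP-D3(BJ)/def2-SVP in the gas phase was 3.7 kcal/mol too low. The product side comes out with a reaction energy of -43.7 kcal/mol in electronic energy between the separate, relaxed molecules of the two sides at ωB97M-V/def2-TZVP//B3LYP-D3(BJ)/def2-SVP in the gas phase. The blind forecast of -36.0 kcal/mol for the reaction energy in electronic energy between the separate, relaxed molecules of the two sides at ωB97M-V/def2-TZVP//B3LYP-D3(BJ)/def2-SVP in the gas phase was 7.7 kcal/mol too high.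

Which kind of energy is meant, though? Vibrations come next: going from electronic energy to electronic energy with zero-point energy at B3LYP-D3(BJ)/def2-SVP in the gas phase raises the barrier, counted from the separated molecules, by 1.7 kcal/mol. The enthalpy of activation is the difference in heat content between the saddle point and the starting molecules, thermal terms included. For this step, going from electronic energy to enthalpy at B3LYP-D3(BJ)/def2-SVP in the gas phase moves the barrier, counted from the separated molecules, by 0.9 kcal/mol, which counts as about the same. What does the free energy do? The answer is that going from electronic energy to free energy (harmonic, 1 atm) at B3LYP-D3(BJ)/def2-SVP in the gas phase raises the barrier, counted from the separated molecules, by 15.2 kcal/mol. With the low modes handled differently and the standard state changed, the calculation yields a 36.5 kcal/mol barrier in free energy (low modes after Grimme, 1 M) above the separated molecules at ωB97M-V/def2-TZVP//B3LYP-D3(BJ)/def2-SVP in the gas phase.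

What do other levels say on the same geometries? Side by side, the barrier in electronic energy above the separated molecules in the gas phase, always with the saddle point and the minima on both sides as optimised at B3LYP-D3(BJ)/def2-SVP, comes to 16.1 kcal/mol at B3LYP-D3(BJ)/def2-SVP, 17.4 kcal/mol at M06-2X/6-31G(d), 17.9 kcal/mol at PBE0-D3(BJ)/def2-TZVP, 19.8 kcal/mol at ωB97X-D/def2-SVP and 22.7 kcal/mol at ωB97M-V/def2-TZVP. And what of a surrounding medium? For the polar case, going from the gas phase to the SMD (solvation model based on density) continuum model of acetonitrile at B3LYP-D3(BJ)/def2-SVP, in electronic energy, raises the barrier, counted from the separated molecules, by 1.5 kcal/mol. For the other solvent model, going from the gas phase to the SMD (solvation model based on density) continuum model of toluene at B3LYP-D3(BJ)/def2-SVP, in electronic energy, raises the barrier, counted from the separated molecules, by 1.3 kcal/mol.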